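Take your place at the reactant end of the path, where no bond has started to change, and read the reaction as drawn with me: `C[C:7](C)([C:4]#[CH:3])[O:2][S@@:9](=O)c1cccc([N+](=O)[O-])c1>>C[C:7](C)=[C:4]=[CH:3][S:9](=O)(c1cccc([N+](=O)[O-])c1)=[O:2]`. As drawn, from left to right, this step is a [2,3] rearrangement of a propargyl sulfinate to an allenyl sulfone.

Start on the left. You see C7 carrying two methyl groups, the oxygen O2 and the alkyne carbon C4. C4 is triple-bonded to C3, the terminal carbon, which holds one hydrogen. O2 links C7 to the sulfur S9, and S9 also bears a second oxygen, doubly bonded, and a benzene ring with a nitro group in the meta position. Now go to the right. The same three carbons, C3, C4 and C7, form a chain with two double bonds in a row, and C7 still holds its two methyl groups. C3 is now bonded to S9. S9 holds the benzene ring and two doubly bonded oxygens, and O2 is one of them.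

Compare the two sides, bond by bond. C3-S9 forms, and C7-O2 breaks. C4-C7 rises to a double bond, O2-S9 rises to a double bond, and C3-C4 drops to a double bond. So S9 keeps O2 and takes on C3, and C7 gives up O2. At the transition state the reacting atoms form a ring of five atoms, and you can name them from the drawing: C3, C4, C7, O2 and S9.

Now we follow the path, and you need two conventions for it. Energies are given in electronic energy at B3LYP-D3(BJ)/def2-SVP in the gas phase and a barrier is counted from the minimum at the reactant end of the path, unless something else is named. By bond order is meant the Wiberg bond order in the IAO basis.

Keep your eye on C3 and S9, and on C7 and O2: the point at 3% of the stretch of the path in which the bonds change has an electronic energy at B3LYP-D3(BJ)/def2-SVP in the gas phase of 17.4 kcal/mol above the minimum at the reactant end of the path, with 2.67 Å for C3-S9 (bond order 0.05), 1.52 Å for C7-O2 (0.83).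

Where does the transition state lie? The transition state is reached at 40% of the stretch of the path in which the bonds change. Judged by how far the bond changes have come at the transition state, 45% on average (under 40% early, over 60% late), the transition state is central; the per cent of the stretch says where it lies on the way, which is another measure.

How high is it? The calculation gives a barrier of 29.6 kcal/mol at B3LYP-D3(BJ)/def2-SVP in the gas phase, in electronic energy, above the minimum at the reactant end of the path. Beside it stands a barrier of 30.5 kcal/mol at ωB97M-V/def2-TZVP//B3LYP-D3(BJ)/def2-SVP in the gas phase, in electronic energy, above the minimum at the reactant end of the path.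

Which of the two drawn changes has come further at that saddle point? C7-O2 is further along than C3-S9 at the transition state.

And do these two bonds change together or one after the other? Along the path C7-O2 changes before C3-S9. C7-O2 has made half of its change by 34% of the stretch of the path in which the bonds change, and C3-S9 has made half of its change by 55% of that stretch. Along the path the bonds change in one stage.

Look again at C3-S9 and C7-O2: the point at 100% of the stretch of the path in which the bonds change has an electronic energy at B3LYP-D3(BJ)/def2-SVP in the gas phase of 11.9 kcal/mol above the minimum at the reactant end of the path, with 1.88 Å for C3-S9 (bond order 0.70), 2.44 Å for C7-O2 (0.04).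

From the point at 100% of that stretch the energy has 14.4 kcal/mol yet to fall to the minimum at the product end of the path. The step has a reaction energy of -2.5 kcal/mol at B3LYP-D3(BJ)/def2-SVP in the gas phase, in electronic energy, between the minima at the two ends of the path. The def2-SVP basis is too small for the bonds of oxidised sulfur. B3LYP-D3(BJ)/def2-SVP puts this step's reaction energy too high: on the same geometries ωB97M-V/def2-TZVP gives -12.9 kcal/mol.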